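The forecaster thought of a closing ring at the first sight of the two structures. Drawn with its labels, the step runs `CC(C)(C)c1co[c:4]([N:3]=[N+:1]=[N-:6])[n:9]1>>CC(C)(C)c1co[c:4]2[n:3][n:1][n:6][n:9]12`. The step drawn here, read from left to right, is an azide-tetrazole ring closure. The azide group stands on C4, which lies between the ring oxygen and the ring nitrogen N9. N3 is the azide nitrogen bonded to C4, N1 is its central nitrogen and N6 its terminal one. The tert-butyl group stands on the ring carbon next to N9. The product is a bicycle of two five-membered rings that share one edge, and C4-N9 is that edge. Of the drawn bonds, N9-N6 forms and none breaks.

The forecaster pictured the lone pair on N9 pushing into N6 as the azide pi system rearranged into the new ring. It reasoned that N9 would be a weak nucleophile. It argued that the ring oxygen would draw density away and that the ring would hold the lone pair tightly. Both effects should raise the barrier. The tert-butyl group was expected to play no electronic part and to nudge the barrier up slightly. The forecaster thought the turn of the azide toward N9 would cost little. It judged that the fused rings would pay a price at the shared edge. The new bond should therefore still be long at the transition state. The forecaster concluded with a figure for the barrier. It inferred that N9-N6 would stand between the nonbonded separation in the reactant and the bond in the tetrazole. It concluded that the transition state would be central.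

The calculation can now speak to these points, and the height of the climb comes before the geometry. What follows is electronic energy at ωB97M-V/def2-TZVP on geometries from B3LYP-D3(BJ)/def2-SVP in the gas phase wherever nothing else is named, with each barrier counted from the minimum at the reactant end of the path. The step meets a barrier of 26.6 kcal/mol in electronic energy above the minimum at the reactant end of the path at ωB97M-V/def2-TZVP//B3LYP-D3(BJ)/def2-SVP in the gas phase. The blind forecast of 23.0 kcal/mol for the barrier in electronic energy above the minimum at the reactant end of the path at ωB97M-V/def2-TZVP//B3LYP-D3(BJ)/def2-SVP in the gas phase came out 3.6 kcal/mol too low. Between the two structures as drawn stands a reaction energy in electronic energy between the minima at the two ends of the path at ωB97M-V/def2-TZVP//B3LYP-D3(BJ)/def2-SVP in the gas phase that comes to 7.0 kcal/mol. The path runs in one stage.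

The new bond is the next matter. The computed tetrazole has N9-N6 at 1.35 Å at the product end of the path. On the way there, the optimised geometry has N9-N6 at 1.89 Å at the transition state. The forecast of 2.02 Å for N9-N6 came out 0.13 Å too long, which counts as a hit.

What remains is the electronic side of the saddle point and the look of it. Charges are IAO charges and bond orders are Wiberg bond orders in the IAO basis, at B3LYP-D3(BJ)/def2-SVP. The ring nitrogen carries a charge of -0.37 e on N9 at the reactant end of the path, then a charge of -0.24 e on N9 at the transition state. Its partner in the new bond carries a charge of -0.11 e on N6 at the reactant end of the path, then a charge of -0.05 e on N6 at the transition state. The forming link itself appears as N9-N6 with a bond order of 0.53. N9-N6 has covered 44% of the way to its product bond order. Around it, the computed structure has C4-N3 with a bond order of 1.25, C4-N9 with a bond order of 1.42 and N1-N6 with a bond order of 2.04. The blind forecast that the transition state would be central holds: the saddle point is central.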